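`C/C(c1ccccn1)=[C:3]1/[CH2:4][C:6](=O)[O:7]1`

Start with the four-membered lactone ring. C3 carries the ring oxygen O7 and, outside the ring, a double bond to a carbon bearing a methyl group and a pyridyl group. Next to C3 sits C4, a methylene, and C6 is the carbonyl carbon, joined to C4 and to O7. Here is the step as drawn: `C/C(c1ccccn1)=[C:3]1/[CH2:4][C:6](=O)[O:7]1>>CC(c1ccccn1)=[C:3]=[CH2:4].O=[C:6]=[O:7]`. As drawn, from left to right, this step is a loss of carbon dioxide from a 4-alkylidene beta-lactone to an allene.

Which bonds go? C4-C6 breaks and O7-C3 breaks. C4-C3 rises to a double bond in the allene, and C6-O7 rises to a double bond in carbon dioxide.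

What would you expect from the structures alone? The forecaster reasoned that this fragmentation would be thermally forbidden in its simplest picture. It expected the pyridyl group to help spread developing charge. Opening the ring should push the system forward. It judged that no group was placed to make the process easy.

And the energy of the products? Forming carbon dioxide and opening the ring should favor them. The forecaster thought that losing the strong ester carbon-oxygen single bond would cost energy. It reasoned that making a cumulated allene from a conjugated alkene would cost energy as well. It concluded that these terms would largely offset and that the step would end modestly downhill.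

So how high is the barrier? Unless something else is named, an energy here is an electronic energy at ωB97M-V/def2-TZVP on geometries from B3LYP-D3(BJ)/def2-SVP in the gas phase, and a barrier is counted from the reactant at its lowest located minimum. The calculation gives a barrier in electronic energy above the reactant at its lowest located minimum at ωB97M-V/def2-TZVP//B3LYP-D3(BJ)/def2-SVP in the gas phase that comes to 53.8 kcal/mol. The blind forecast of 44.0 kcal/mol for the barrier in electronic energy above the reactant at its lowest located minimum at ωB97M-V/def2-TZVP//B3LYP-D3(BJ)/def2-SVP in the gas phase came out 9.8 kcal/mol too low.

What do other levels give you for the same saddle point? Keeping the structures of the saddle point and of the minima on both sides as B3LYP-D3(BJ)/def2-SVP gave them, the barrier in electronic energy above the reactant at its lowest located minimum in the gas phase is 50.3 kcal/mol at B3LYP-D3(BJ)/def2-SVP, 55.0 kcal/mol at M06-2X/def2-TZVP, 55.8 kcal/mol at PBE0-D3(BJ)/def2-SVP and 53.8 kcal/mol at ωB97M-V/def2-TZVP. How far does each move from the level of the geometries? Going from B3LYP-D3(BJ)/def2-SVP to M06-2X/def2-TZVP//B3LYP-D3(BJ)/def2-SVP, in electronic energy in the gas phase, raises the barrier, counted from the reactant at its lowest located minimum, by 4.7 kcal/mol. Likewise, going from B3LYP-D3(BJ)/def2-SVP to PBE0-D3(BJ)/def2-SVP//B3LYP-D3(BJ)/def2-SVP, in electronic energy in the gas phase, raises the barrier, counted from the reactant at its lowest located minimum, by 5.5 kcal/mol.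

Where does the step lead? The path ends in a -2.0 kcal/mol reaction energy in electronic energy between the minima at the two ends of the path at ωB97M-V/def2-TZVP//B3LYP-D3(BJ)/def2-SVP in the gas phase. Beside it stands a -3.5 kcal/mol reaction energy in electronic energy between the minima at the two ends of the path at B3LYP-D3(BJ)/def2-SVP in the gas phase. Next comes a 3.1 kcal/mol reaction energy in electronic energy between the separate, relaxed molecules of the two sides at ωB97M-V/def2-TZVP//B3LYP-D3(BJ)/def2-SVP in the gas phase. The blind forecast of -6.0 kcal/mol for the reaction energy in electronic energy between the separate, relaxed molecules of the two sides at ωB97M-V/def2-TZVP//B3LYP-D3(BJ)/def2-SVP in the gas phase came out 9.1 kcal/mol too low.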